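Question: for the ring closure `C=[C:9]([C:8](N)=[C:4](C)C)[NH:6]C>>C=[C:9]1[C-:8](N)[C:4](C)(C)[N@@H+:6]1C`, follow the path from the reactant end to the product end and state where the transition state lies and how high the barrier is.

Answer. The bond that has to be made is N6-C4, a new bond between the nitrogen of the methylamino group and the carbon that carries two methyl groups. No bond is marked as breaking. In the reactant `C=[C:9]([C:8](N)=[C:4](C)C)[NH:6]C` the chain runs from N6 to C9, from C9 to C8 and from C8 to C4. N6 is single-bonded to C9, which also carries an exocyclic methylene group. C8 carries an amino group and is drawn with a double bond to C4. Joining the two ends of this chain closes a ring of four atoms, and in the product `C=[C:9]1[C-:8](N)[C:4](C)(C)[N@@H+:6]1C` that ring is drawn with a positive formal charge on N6 and a negative formal charge on C8. C8-C4 drops to a single bond in the drawn product. The reacting atoms form a ring of four atoms at the transition state as well.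

Three things are open. How does the distance between N6 and C4 develop along the path? Where on the path does the transition state lie? How high is the barrier?

Two conventions are needed for the walk along the path. On the energies, what follows is electronic energy at B3LYP-D3(BJ)/def2-SVP in the gas phase wherever nothing else is named, with each barrier counted from the minimum at the reactant end of the path. On the bonding, the bond orders are of Wiberg's kind, in the IAO basis.

The thing to look at near the reactant end is the gap between the nitrogen and the dimethyl-substituted carbon, along with the energy already paid there: 23% into the stretch of the path in which the bonds change, the electronic energy at B3LYP-D3(BJ)/def2-SVP in the gas phase stands at 47.8 kcal/mol above the minimum at the reactant end of the path; N6-C4 is 2.26 Å long (bond order 0.12).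

The next thing to ask is whether the changes come in separate phases or as a single event. In the calculation, along the path the bonds change in one stage. For the new bond itself, N6-C4 is half changed at 61% of the stretch of the path in which the bonds change.

Now the position of the top of the profile. As computed, the transition state lies at 75% of that stretch, and judged by how far the bond changes have come, the transition state is late.

The height of that top answers the third question. The path's own profile has a barrier in electronic energy above the minimum at the reactant end of the path at B3LYP-D3(BJ)/def2-SVP in the gas phase that comes to 64.0 kcal/mol. A single-point energy on the same geometries yields a barrier in electronic energy above the minimum at the reactant end of the path at ωB97M-V/def2-TZVP//B3LYP-D3(BJ)/def2-SVP in the gas phase that comes to 62.9 kcal/mol.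

What remains is the product end of the path, where the four-membered ring with its two formal charges is closed. The quantities to inspect are again the separation of nitrogen and carbon, the order of the bond between them, and the energy that the closed ring retains relative to the open chain: 98% into the stretch of the path in which the bonds change, the electronic energy at B3LYP-D3(BJ)/def2-SVP in the gas phase stands at 61.5 kcal/mol above the minimum at the reactant end of the path; N6-C4 is 1.64 Å long (bond order 0.80).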